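The bonds to make and break in `c1cc([C@@H:4]2[CH:3]=[CH:1][CH2:6][CH:8]=[CH:2]2)ccn1>>c1cc(-[c:4]2[cH:3][cH:1][cH:6][cH:8][cH:2]2)ccn1.[H][H]` are three: H4-H6 forms, H4-C4 breaks and C6-H6 breaks. As drawn, from left to right, this step is a loss of dihydrogen from a cyclohexa-1,4-diene to an arene.

I read this scheme as I read any route on my desk, starting with the left-hand side. The reactant is a six-membered carbon ring with two ring double bonds and a pyridine ring as its one substituent. The pyridine ring is joined through the carbon para to its nitrogen, and that link stays in place from left to right. Walking round the carbon ring from C4 gives C3, C1, C6, C8, C2 and back to C4. C3 and C1 share one double bond, and C8 and C2 share the other. C4 and C6 are the two saturated ring carbons, and they sit opposite each other, with two carbons between them either way round.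

Now the reacting atoms. C4 carries H4 and the pyridine ring, so H4 is its one hydrogen. C6 carries H6 and another hydrogen, and that other hydrogen stays on C6 in the product. C4 has an alkene carbon on each side, C3 and C2, and C6 has C1 and C8 in the same positions. Those four alkene carbons carry one hydrogen each and keep it. The pyridine nitrogen is four bonds from C4.

The two departing hydrogens come from two different ring carbons and leave as one molecule of dihydrogen, the second product. The scheme shows no base, oxidant or metal: one molecule gives two.

Every carbon-carbon link of the ring stays in place, and what changes is the bond order. C4-C3, C4-C2, C1-C6 and C6-C8 are drawn single on the left and gain double-bond character. C3-C1 and C8-C2 are drawn double on the left. On the right, all six ring bonds are drawn alike, as the ring of an arene, and the product is a phenylpyridine.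

Three bonds carry the hydrogen traffic: H4-H6, H4-C4 and C6-H6. How far have they come at the top of the climb?

How far a bond has come means the share that it has made of its change in Wiberg bond order between the path's two ends; energies are electronic, at B3LYP-D3(BJ)/def2-SVP, in the gas phase, counted from the minimum at the reactant end of the path. The step has a barrier of 45.3 kcal/mol and a reaction energy of -6.4 kcal/mol. The saddle point in numbers: H4-H6 1.05 Å (bond order 0.40), H4-C4 1.50 Å (bond order 0.46) and C6-H6 1.46 Å (bond order 0.48). 46%: so far, on the mean, the three forming and breaking bonds have come at the saddle point; over 45 steps of the class, computed alike, the median is 47%, and the middle eight tenths run from 46% to 48%: this step lies at the lower edge of that span. Cut in two at their median reaction energy, -3.4 kcal/mol, these steps part so: the more downhill half has its saddle points at a median of 46%, the other half at 48%: in this class the bonds have come less far at the saddle points of the more downhill steps; this step is of the more downhill half. Its class beside two others computed alike, in the order of their median reaction energies; each gives that median and the median of how far the bonds have come at the saddle points: a 1,3-dipolar cycloaddition of an azomethine ylide to an alkyne, 123 steps: -67.2 kcal/mol, 21%; a 1,3-dipolar cycloaddition of an azide to an alkene, 434 steps: -21.0 kcal/mol, 35%; this step's class, 45 steps: -3.4 kcal/mol, 47%.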